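`O=[C:9]1[CH2:7][C@@:1](c2cccnc2)(C(F)(F)F)[O:6]1`

On C1 sit two groups, a trifluoromethyl group and a pyridyl ring, and C1 is also bonded to the ring oxygen O6 and to the methylene carbon C7. C9, next to both O6 and C7, carries the carbonyl oxygen of the lactone. The four atoms C1, C7, C9 and O6 make up a four-membered ring. C1 is the one stereocentre drawn in the molecule. The step as drawn is `O=[C:9]1[CH2:7][C@@:1](c2cccnc2)(C(F)(F)F)[O:6]1>>O=[C:9]=[CH2:7].FC(F)(F)[C:1](c1cccnc1)=[O:6]`. As drawn, from left to right, this step is a [2+2] cycloreversion of a beta-lactone to a ketene and a carbonyl compound.

What has to change? Two ring bonds break, C7-C1 and O6-C9. C7-C9 rises to a double bond, and C1-O6 rises to a double bond. The atoms C7 and C9, with the carbonyl oxygen on C9, leave as the ketene `[CH2:7]=[C:9]=O`. The atoms C1 and O6 leave as the carbonyl compound `[O:6]=[C:1](c1cccnc1)C(F)(F)F`, with the trifluoromethyl group and the pyridyl ring still on C1. In the ketene, C9 is bonded only to C7 and to its oxygen. Neither fragment keeps a stereocentre.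

What should the path look like, judged from the drawing alone? One would expect a single stage, because nothing would form between the two fragments. The forecaster pictured both ring bonds breaking in one transition state.

Which ring bond should give way first? The forecaster reasoned that the trifluoromethyl group would disfavour positive charge at C1. It concluded that a path with C7-C1 breaking first would be penalised. It reasoned that the same group would stabilise negative charge on O6. It judged the acyl carbon-oxygen bond of the lactone to be the softer ring bond. It pictured a lone pair on O6 feeding the growing carbonyl at C1 as O6-C9 stretched. From this it expected O6-C9 to change before C7-C1.

Where on the path should the transition state lie, and how high? The forecaster judged the fragmentation to be strongly uphill, and it concluded that the transition state would be late. It assumed that opening the four-membered ring would lower the barrier, and it thought that the trifluoromethyl group would help too. From these it guessed a figure for the barrier.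

What do the two ring bonds look like in the calculation? The level is B3LYP-D3(BJ)/def2-SVP in the gas phase and the energies are given in electronic energy, unless something else is named; a barrier is counted from the minimum at the reactant end of the path. Bond orders are Wiberg bond orders in the IAO basis and charges are IAO charges. The pair to watch on the climb is C7-C1 and O6-C9, each a single ring bond as drawn. At 51% of the stretch of the path in which the bonds change the electronic energy at B3LYP-D3(BJ)/def2-SVP in the gas phase is 50.5 kcal/mol above the minimum at the reactant end of the path, with C7-C1 at 2.10 Å (bond order 0.52), O6-C9 at 1.74 Å (0.53).

Where, then, is the top of the climb? The transition state lies at 61% of the stretch of the path in which the bonds change. The blind forecast that the transition state would be late holds: judged by how far the bond changes have come, the transition state is late.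

How high is that top? The calculation finds a barrier of 52.7 kcal/mol in electronic energy above the minimum at the reactant end of the path at B3LYP-D3(BJ)/def2-SVP in the gas phase. Beside it stands a barrier of 57.9 kcal/mol in electronic energy above the minimum at the reactant end of the path at ωB97M-V/def2-TZVP//B3LYP-D3(BJ)/def2-SVP in the gas phase. The blind forecast of 46.0 kcal/mol for the barrier in electronic energy above the minimum at the reactant end of the path at B3LYP-D3(BJ)/def2-SVP in the gas phase came out 6.7 kcal/mol too low.

Do the two ring bonds change one after the other? O6-C9 is half changed at 53% of the stretch of the path in which the bonds change, and C7-C1 is half changed at 53% of that stretch. O6-C9 and C7-C1 are about equally far along at the transition state. On the sequence, the blind forecast that O6-C9 would change before C7-C1 along the path stays open: the calculation does not settle it.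

How many stages does the path have? The forecast that the path would run in one stage holds: the path runs in one stage.

What remains to see is the same pair of ring bonds beyond the transition state. At 74% of the stretch of the path in which the bonds change the electronic energy at B3LYP-D3(BJ)/def2-SVP in the gas phase is 49.2 kcal/mol above the minimum at the reactant end of the path, with C7-C1 at 2.30 Å (bond order 0.19), O6-C9 at 2.02 Å (0.19). At 74% of that stretch the path is not yet at its end: the energy there lies 24.0 kcal/mol above the minimum at the product end of the path. The calculation gives a 25.2 kcal/mol reaction energy in electronic energy between the minima at the two ends of the path at B3LYP-D3(BJ)/def2-SVP in the gas phase.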